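The reaction `O=[C:8]=[CH:5]Cl.CC(C)[C:3](C)=[C:2]=O>>CC(C)[C@@:3]1(C)[C:8](=O)[C@H:5](Cl)[C:2]1=O` calls for two new bonds, C5-C2 and C8-C3, while C5-C8 and C3-C2 each drop to a single bond. The step drawn here, read from left to right, is a [2+2] cycloaddition of two ketenes to a cyclobutane-1,3-dione. One ketene, `O=[C:8]=[CH:5]Cl`, is chloroketene: C8 is its central carbon, double-bonded to oxygen and to C5, and C5 carries one hydrogen and the chlorine. The other ketene, `C[C:3](=[C:2]=O)C(C)C`, has C2 as its central carbon, double-bonded to oxygen and to C3, and C3 carries a methyl group and an isopropyl group. Each new bond joins the central carbon of one ketene to the substituted end carbon of the other: C5 bonds to C2, and C3 bonds to C8. The product, `CC(C)[C@:3]1(C)[C:2](=O)[C@@H:5](Cl)[C:8]1=O`, has a ring of four carbons in the sequence C3, C8, C5, C2. C2 and C8 stand opposite each other in that ring as ketone carbons, each with a double bond to oxygen. In the drawing of the product, C3 and C5 are stereocentres with defined configuration. Barriers are told in electronic energy, at B3LYP-D3(BJ)/def2-SVP; the structures are the gas-phase ones throughout, and a solvent model is laid on them in single-point calculations; the zero of every barrier is the separated molecules. This step's barrier stands at 18.3 kcal/mol in the gas phase and at 15.0 kcal/mol in a conductor-like polarizable continuum model of acetonitrile: the change of medium shifts the barrier by -3.3 kcal/mol. Looking at all 45 counted steps of this class, the same change of medium shifts the barrier by -4.7 kcal/mol in the median, and by -6.5 kcal/mol to -3.3 kcal/mol in eight of ten; this step belongs to those counted and lies at the upper edge of that span. Should a further step of the class come up, take 4.7 kcal/mol off the value in the gas phase, and the result estimates that step's barrier in the conductor-like model of acetonitrile; the margin on that is 1.8 kcal/mol, the farthest that the span runs from its median; the margin is as wide as the shift scatters in the class and says nothing of a model's accuracy. Taking this step as the case, 18.3 kcal/mol less 4.7 kcal/mol is 13.6 kcal/mol, and the calculation in the conductor-like model of acetonitrile has 15.0 kcal/mol; the gap, 1.4 kcal/mol, lies inside the margin; the barrier in the gas phase, left as it is, lies 3.3 kcal/mol from the value computed in the conductor-like model of acetonitrile.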